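What the forecaster could see were the structures and the bonds that change; what it could not see was any number of the calculation. The reaction as drawn is `c1cc(ccc1F)/[N:10]=[CH:1]\c1n(Nc2ccncc2)ccc1.[C@H]1(CCC[N:11]1/[CH:4]=[CH:5]\C)[C:2]([OH:6])=O>>c1(n(Nc2ccncc2)ccc1)[C@H:1]([NH:10]c1ccc(F)cc1)[C@H:5](/[CH:4]=[N+:11]1/[C@H]([C:2]([O-:6])=O)CCC1)C`. What happens here is an addition of a proline enamine to an imine.

In the substrate, N10 and C1 are joined by a double bond. N10 carries a fluorophenyl ring, and C1 carries a pyrrole ring. In the propanal proline enamine, C4 and C5 are joined by a double bond. C5 bears a methyl group, C4 stands on the ring nitrogen N11, and the ring carbon next to N11 carries the carboxylic acid group, with H6 on O6. Between the two sides, C1-C5 forms, N10-H6 forms and H6-O6 breaks. In the product, C4-C5 is a single bond, N11-C4 is a double bond with N11 positive, N10-C1 is a single bond, and O6 bears a negative charge.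

The forecaster judged that a barrier counted from the separated molecules would gain from the weak contact between acid and imine and from contact between the two partners. It reasoned that this gain and the intrinsic climb should roughly cancel. The forecaster concluded that the transition state should lie close to the separate molecules, with a positive barrier.

For the proton, the forecaster reasoned that in the gas phase only H6 could offset the separation of charge. It argued that N10 should be a much stronger base than the carboxyl group of the neutral acid, and that it should gain basicity as C1 pyramidalised. The forecaster expected transfer of H6 to stop short of completion, since the charged product should find poor stabilisation in the gas phase. The forecaster expected H6-O6 to be stretched at the transition state with N10-H6 the longer of the two.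

The neural network potential OrbMol v2 produced both energies and geometries. Barriers count from the separate molecules, as gas-phase electronic energy.

The step comes with a -8.7 kcal/mol reaction energy between the separated, relaxed molecules of both sides. For the climb, the computation shows a barrier of 8.6 kcal/mol. The blind forecast of 2.0 kcal/mol for the barrier came out 6.6 kcal/mol too low. The path started from one starting conformer.

Now the geometry. GFN2-xTB gave the Wiberg bond orders. The new carbon-carbon bond shows C1-C5 with a bond order of 0.30 in the transition structure and C1-C5 at 2.22 Å in the transition structure. The product has C1-C5 measuring 1.59 Å at the product end. Around the new bond, the enamine unit shows C4-C5 with a bond order of 1.42 at the saddle and N11-C4 with a bond order of 1.40. The imine unit and the carboxyl group show N10-C1 with a bond order of 1.36 and O6-C2 with a bond order of 1.41.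

On the acid side, the computation finds H6-O6 at 0.99 Å at the reactant end. Then comes H6-O6 with a bond order of 0.15 at the saddle point, and with it H6-O6 at 1.52 Å at the transition state. The forecast of 1.15 Å for H6-O6 was 0.37 Å too short.

On the nitrogen side, the optimised structure shows an N10-H6 length of 1.02 Å at the path's product end. Then comes N10-H6 with a bond order of 0.74 at the transition state, and with it N10-H6 at 1.07 Å in the transition state. The guess of 1.38 Å for N10-H6 came out 0.31 Å too long. The potential was fitted to ωB97M-V in def2-TZVPD. A shift fitted to DFT on related steps lowered the energy of the saddle point by three tenths of a kcal/mol. Zero-point energy is not part of the electronic energies, and a hydrogen moves in this step.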